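`C=[CH:1][O:5][N:9](C)[NH2:8]`

How high is the barrier for this fragmentation, and how much does the number depend on the level of theory?

The bonds change in a ring of four atoms at the saddle point, C1, O5, N9 and N8, and the step as drawn is `C=[CH:1][O:5][N:9](C)[NH2:8]>>C[N:9]=[O:5].C=[CH:1][NH2:8]`. Let us read the reactant `C=[CH:1][O:5][N:9](C)[NH2:8]` atom by atom. C1 belongs to the carbon-carbon double bond and carries O5. O5 is joined to N9, and N9 carries a methyl group and the amino nitrogen N8. Now look across the arrow. N8-C1 forms, C1-O5 breaks, N9-N8 breaks, and N9-O5 rises to a double bond. Two molecules come out: `CN=O` and `C=CN`.

The saddle point and the minima on both sides were optimised at B3LYP-D3(BJ)/def2-SVP; M06-2X/def2-TZVP and ωB97M-V/def2-TZVP are single points on those structures. Your question now splits into parts. How high does the saddle point stand where the structures were optimised? How do the two ends of the path compare? And what does each single-point level give for those same two quantities?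

What follows is electronic energy at B3LYP-D3(BJ)/def2-SVP in the gas phase wherever nothing else is named, with each barrier counted from the minimum at the reactant end of the path. The calculation gives the step a barrier in electronic energy above the minimum at the reactant end of the path at B3LYP-D3(BJ)/def2-SVP in the gas phase that comes to 61.7 kcal/mol. For the two ends of the path, it has a reaction energy in electronic energy between the minima at the two ends of the path at B3LYP-D3(BJ)/def2-SVP in the gas phase that comes to -2.5 kcal/mol.

Now the single points, in the order named above. The step faces a barrier in electronic energy above the minimum at the reactant end of the path at M06-2X/def2-TZVP//B3LYP-D3(BJ)/def2-SVP in the gas phase that comes to 60.3 kcal/mol. For the two ends, this single point has a reaction energy in electronic energy between the minima at the two ends of the path at M06-2X/def2-TZVP//B3LYP-D3(BJ)/def2-SVP in the gas phase that comes to -0.6 kcal/mol. In electronic energy in the gas phase, the change from B3LYP-D3(BJ)/def2-SVP to M06-2X/def2-TZVP//B3LYP-D3(BJ)/def2-SVP lowers the barrier, counted from the minimum at the reactant end of the path, by 1.4 kcal/mol.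

One single point remains. Here the step faces a barrier in electronic energy above the minimum at the reactant end of the path at ωB97M-V/def2-TZVP//B3LYP-D3(BJ)/def2-SVP in the gas phase that comes to 58.8 kcal/mol. For the two ends, this one has a reaction energy in electronic energy between the minima at the two ends of the path at ωB97M-V/def2-TZVP//B3LYP-D3(BJ)/def2-SVP in the gas phase that comes to -2.2 kcal/mol. In electronic energy in the gas phase, the change from B3LYP-D3(BJ)/def2-SVP to ωB97M-V/def2-TZVP//B3LYP-D3(BJ)/def2-SVP lowers the barrier, counted from the minimum at the reactant end of the path, by 3.0 kcal/mol.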